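The ring of atoms in which the bonds change has five members, and the reaction as drawn names them: `CC(=O)[C:6]#[N+:8][O-:4].Clc1cccc([C:2]#[N:7])c1>>CC(=O)[c:6]1[n:8][o:4][c:2](-c2cccc(Cl)c2)[n:7]1`. C6, N8 and O4 come from `CC(=O)C#[N+][O-]`, and C2 and N7 come from the cyano group of `N#Cc1cccc(Cl)c1`.

As drawn, from left to right, this step is a 1,3-dipolar cycloaddition of a nitrile oxide to a cyano group.

Two bonds form, C6-N7 and O4-C2, and they close the ring. C6-N8 and N7-C2 are drawn as triple bonds on the left and stand inside the ring on the right. The acetyl group stays on C6, and the chlorophenyl ring stays on C2.

How high is the saddle point that connects these two sides, and from where is its height counted? To begin with a number, the level is ωB97M-V/def2-TZVP//B3LYP-D3(BJ)/def2-SVP in the gas phase, the energies are given in electronic energy and a barrier is counted from the separated molecules, unless something else is named. This step carries a 12.2 kcal/mol barrier above the separated molecules, in electronic energy at ωB97M-V/def2-TZVP//B3LYP-D3(BJ)/def2-SVP in the gas phase.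

What if the count begins at the complex of the two partners, the minimum at the reactant end of the path? From that minimum the same saddle point carries a 19.5 kcal/mol barrier above the complex of the two partners, in electronic energy at ωB97M-V/def2-TZVP//B3LYP-D3(BJ)/def2-SVP in the gas phase.

How far apart do the two zeros lie? Counted from the complex of the two partners the barrier in electronic energy at B3LYP-D3(BJ)/def2-SVP in the gas phase is 9.0 kcal/mol higher than counted from the separated molecules. The depth of the complex is no sharp number here: in a double-zeta basis close partners borrow each other's basis functions, and that lowers both the complex and the transition state by a few kcal/mol against the separated molecules.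

Now the structures stay as they are and the method for the energy changes. What does each method give? Keeping the structures of the saddle point and of the minima on both sides as B3LYP-D3(BJ)/def2-SVP gave them, the barrier in electronic energy above the separated molecules in the gas phase is 8.1 kcal/mol at B3LYP-D3(BJ)/def2-SVP, 7.1 kcal/mol at B3LYP-D3(BJ)/6-31G(d), 8.4 kcal/mol at PBE0-D3(BJ)/def2-SVP, 15.2 kcal/mol at ωB97X-D/def2-TZVP and 12.2 kcal/mol at ωB97M-V/def2-TZVP. Each shift is counted from the method that made the geometries. In one comparison, going from B3LYP-D3(BJ)/def2-SVP to B3LYP-D3(BJ)/6-31G(d)//B3LYP-D3(BJ)/def2-SVP, in electronic energy in the gas phase, moves the barrier, counted from the separated molecules, by 1.0 kcal/mol: the two values count as about the same. In another, going from B3LYP-D3(BJ)/def2-SVP to PBE0-D3(BJ)/def2-SVP//B3LYP-D3(BJ)/def2-SVP, in electronic energy in the gas phase, moves the barrier, counted from the separated molecules, by 0.3 kcal/mol: the two values count as about the same. In a third, going from B3LYP-D3(BJ)/def2-SVP to ωB97X-D/def2-TZVP//B3LYP-D3(BJ)/def2-SVP, in electronic energy in the gas phase, raises the barrier, counted from the separated molecules, by 7.1 kcal/mol.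

What does a continuum around the molecules do to the barrier? At B3LYP-D3(BJ)/def2-SVP, in electronic energy, a conductor-like polarizable continuum model of acetonitrile in place of the gas phase raises the barrier, counted from the separated molecules, by 4.4 kcal/mol, and at B3LYP-D3(BJ)/def2-SVP, in electronic energy, the SMD (solvation model based on density) continuum model of acetonitrile in place of the gas phase raises the barrier, counted from the separated molecules, by 3.9 kcal/mol. For the other medium, at B3LYP-D3(BJ)/def2-SVP, in electronic energy, a conductor-like polarizable continuum model of toluene in place of the gas phase raises the barrier, counted from the separated molecules, by 2.3 kcal/mol, and at B3LYP-D3(BJ)/def2-SVP, in electronic energy, the SMD (solvation model based on density) continuum model of toluene in place of the gas phase raises the barrier, counted from the separated molecules, by 2.1 kcal/mol.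

Where does the step lead?

The path shows a -46.8 kcal/mol reaction energy between the minima at the two ends of the path, in electronic energy at B3LYP-D3(BJ)/def2-SVP in the gas phase.

The step shows a -53.1 kcal/mol reaction energy between the minima at the two ends of the path, in electronic energy at ωB97M-V/def2-TZVP//B3LYP-D3(BJ)/def2-SVP in the gas phase.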